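Which bonds change in the step `C[C:4](=O)[C:9](C)(C)[CH:3]=[O:6]>>C[C:4](=O)[O:6][CH:3]=[C:9](C)C`, and what barrier does it carry? The reactant `C[C:4](=O)[C:9](C)(C)[CH:3]=[O:6]` holds a ketone and an aldehyde on the same carbon: C9 carries two methyl groups, the acetyl group whose carbonyl carbon is C4, and the formyl group whose carbon is C3 and whose oxygen is O6. A class means here the same pattern of bonds that form, break or change their order, between the same elements; its members are steps of two public data sets, computed anew. C9 is a quaternary carbon and bears no hydrogen. Each of the two carbonyl carbons stands one bond from it, and C4 and O6 stand three bonds apart along the chain C4, C9, C3, O6. C4 bears a methyl group and a doubly bonded oxygen, and neither takes part in the change. C3 bears one hydrogen, which stays on it, and the two methyl groups stay on C9. Neither the reactant nor the product is drawn with a ring or a formal charge.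

The step is a shift of the acetyl group from carbon to oxygen within one molecule. The bond C4-C9 breaks, and the new bond C4-O6 forms. C9-C3 rises to a double bond, and C3-O6 drops to a single bond. At the saddle point the reacting atoms C4, C9, C3 and O6 form a ring of four atoms. The product `C[C:4](=O)[O:6][CH:3]=[C:9](C)C` is an enol ester: new in it are the ester linkage at O6, which now bears the acetyl group and C3, and the carbon-carbon double bond between C3 and C9, with C3 holding its hydrogen and C9 its two methyl groups.

Counted from the minimum at the reactant end of the path: electronic energies, gas phase, geometries from B3LYP-D3(BJ)/def2-SVP throughout. +0.3 kcal/mol: by so much this step's barrier moves from B3LYP/def2-SVP, 48.7 kcal/mol, to B3LYP-D3(BJ)/def2-SVP, 49.0 kcal/mol. That move has a median of +0.3 kcal/mol in its class (241 steps computed alike) and runs from -0.4 kcal/mol to +0.7 kcal/mol in eight of ten: this step lies inside that span. A small median move, +0.3 kcal/mol: what counts on a next step of this class computed alike is the allowance, 0.7 kcal/mol around the barrier at B3LYP/def2-SVP with the median added: it held in eight of ten or more of these steps. On this step itself 48.7 kcal/mol with the median added gives 49.0 kcal/mol, 0.0 kcal/mol from the 49.0 kcal/mol at B3LYP-D3(BJ)/def2-SVP: within that allowance; taken as it is, the barrier at B3LYP/def2-SVP misses that at B3LYP-D3(BJ)/def2-SVP by 0.3 kcal/mol; this step is itself among the 241 steps counted.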